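The bonds to make in `C[N-:5][N+:9]#[C:2]C(F)(F)F.C/[CH:6]=[CH:7]/C>>C[N:5]1[N:9]=[C:2](C(F)(F)F)[C@@H:6](C)[C@@H:7]1C` are C2-C6 and N5-C7. The step drawn here, read from left to right, is a 1,3-dipolar cycloaddition of a nitrile imine to an alkene. In the nitrile imine, N5 carries a methyl group and a formal negative charge, while N9 carries a formal positive charge and is triple-bonded to C2, which bears a trifluoromethyl group. The two reacting ends of this molecule are N5 and C2, with N9 between them. In the alkene, C6 and C7 are joined by a double bond, each carries one hydrogen and one methyl group, and the two methyl groups are drawn trans. These two neighbouring carbons are its reacting ends. C2-N9 drops to a double bond, and C6-C7 drops to a single bond. The formal charges on N5 and N9 are gone in the drawn product, which is a five-membered ring of N5, N9, C2, C6 and C7. In that ring, N5 has three single bonds: to its methyl group, to N9 and to C7. C6 and C7 are each drawn there as a stereocentre. All barriers rest on electronic energies from B3LYP-D3(BJ)/def2-SVP; a barrier is counted from the separated molecules; no structure was relaxed in a solvent model: each such model acts on the gas-phase geometries as they are. From the gas phase to a conductor-like polarizable continuum model of acetonitrile this step's barrier goes from 2.1 kcal/mol to 4.4 kcal/mol; that makes a shift of +2.3 kcal/mol. With 217 steps of this class counted, a median shift of +2.2 kcal/mol is found, and a span of +1.4 kcal/mol to +3.0 kcal/mol for eight of ten; this step, itself counted, lies within that span. Should a further step of the class come up, the class's rule gives that step's barrier in the conductor-like model of acetonitrile as the one in the gas phase plus 2.2 kcal/mol; the margin that goes with the estimate is 0.8 kcal/mol, the span's greatest distance from the median; such a margin leaves the continuum model's own error aside. Carried out on this step, the rule gives 2.1 kcal/mol plus 2.2 kcal/mol, that is 4.3 kcal/mol, and the calculation in the conductor-like model of acetonitrile has 4.4 kcal/mol, and that leaves 0.1 kcal/mol, inside the margin; had nothing been added, 2.3 kcal/mol would lie between the two.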